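`[H]/[N:1]=[N:7]/N(C)[O:9][C:2](N)=O`

Four atoms carry this step: C2, O9, the methyl-bearing nitrogen between O9 and N7, and N7 itself. In the reactant `[H]/[N:1]=[N:7]/N(C)[O:9][C:2](N)=O` the carbamoyl carbon C2 hangs on O9, and O9 sits on that nitrogen, which is bonded to N7. In the product `[H]/[N:1]=[N+:7](/N(C)[O-:9])[C:2](N)=O` the same carbon is attached to N7. As drawn, C2-N7 forms and C2-O9 breaks, and the product bears a formal positive charge on N7 and a formal negative charge on O9. At the saddle point the reacting atoms form a ring of four atoms. The carbamoyl group moves across one nitrogen, from oxygen to the neighbouring nitrogen of the chain.

What has to be known before a barrier for this migration can be quoted? A convention comes before any energy: what follows is electronic energy at B3LYP-D3(BJ)/def2-SVP in the gas phase wherever nothing else is named, with each barrier counted from the minimum at the reactant end of the path. The saddle point and the minima on either side of it were optimised at that level, and the other two levels are single points on those structures.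

Two things are open. How much does the barrier move when the level changes, and in which direction? And does the second change of level move it by the same amount as the first?

The shifts come ahead of the absolute values. For the step to the Minnesota-type level, in electronic energy in the gas phase, the change from B3LYP-D3(BJ)/def2-SVP to M06-2X/def2-TZVP//B3LYP-D3(BJ)/def2-SVP raises the barrier, counted from the minimum at the reactant end of the path, by 7.5 kcal/mol. For the range-separated level, in electronic energy in the gas phase, the change from B3LYP-D3(BJ)/def2-SVP to ωB97M-V/def2-TZVP//B3LYP-D3(BJ)/def2-SVP raises the barrier, counted from the minimum at the reactant end of the path, by 5.5 kcal/mol.

Only now is it worth asking how high the climb itself stands at each of the three levels, taken in the same order. At the geometry's own level the calculation finds a 42.2 kcal/mol barrier in electronic energy above the minimum at the reactant end of the path at B3LYP-D3(BJ)/def2-SVP in the gas phase. The next level in the order yields a 49.7 kcal/mol barrier in electronic energy above the minimum at the reactant end of the path at M06-2X/def2-TZVP//B3LYP-D3(BJ)/def2-SVP in the gas phase. The third in the order returns a 47.7 kcal/mol barrier in electronic energy above the minimum at the reactant end of the path at ωB97M-V/def2-TZVP//B3LYP-D3(BJ)/def2-SVP in the gas phase.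

A sceptic asks one thing further: where does the charge-separated product lie against the reactant, and how does that number answer to the level? The optimised minima are separated by a reaction energy in electronic energy between the minima at the two ends of the path at B3LYP-D3(BJ)/def2-SVP in the gas phase that comes to 20.4 kcal/mol. On the same structures the second level has a reaction energy in electronic energy between the minima at the two ends of the path at M06-2X/def2-TZVP//B3LYP-D3(BJ)/def2-SVP in the gas phase that comes to 30.6 kcal/mol. The third level ends the series with a reaction energy in electronic energy between the minima at the two ends of the path at ωB97M-V/def2-TZVP//B3LYP-D3(BJ)/def2-SVP in the gas phase that comes to 30.3 kcal/mol.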